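Can you take me through these two reactions atom by atom, and tell me what the calculation finds for each?

Gladly, and we start from the drawings: the first reaction is `C[C:8](=O)[N:11](C)[CH2:1][C:2](N)=O>>C[N:11]=[CH2:1].C[C:8](=O)[C:2](N)=O`, and the second reaction is `C=[CH:9][N:12](O)[C:10](C)=O>>C[CH:10]=O.C=[C:9]=[N:12]O`.

Begin with the named atoms of the first reaction. C8 is the carbonyl carbon of an acetyl group. N11 is the amide nitrogen that holds the acetyl group, and it also bears a methyl group and C1. C1 is a methylene carbon that links N11 to C2. C2 is the carbonyl carbon of a primary amide at the end of the chain. The reactant therefore holds two amide groups, a tertiary one around N11 and a primary one around C2, with C1 as the one carbon between them. Its hydrogens sit on the two methyl groups, on C1 and on the amide nitrogen at C2.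

Now the named atoms of the second reaction. C9 is the inner carbon of a vinyl group: it carries H9, it is bonded to N12, and its alkene partner is an unlabelled methylene end. H9 is the hydrogen on C9. N12 is a nitrogen with three neighbours, namely C9, C10 and a hydroxy oxygen. C10 is the carbonyl carbon of an acetyl group. The reactant is an amide whose nitrogen bears a hydroxy group and a vinyl group. Its hydrogens sit on the vinyl group, on the methyl group of the acetyl and on the hydroxy oxygen.

Next, what changes, and we go back to the drawing of the first reaction. Follow its acetyl group: the carbonyl carbon parts from the nitrogen and takes up the amide carbon at the end of the chain. In labels, N11-C8 breaks, C8-C2 forms, C1-C2 breaks and C1-N11 rises to a double bond. C8 keeps its oxygen and its methyl group and swaps N11 for C2. C2 keeps its oxygen and its amide nitrogen and swaps C1 for C8. What stands at the end and was absent at the start is an imine, with C1 doubly bonded to N11 and the methyl group still on N11, and a keto amide, in which C8 and C2 are directly joined as neighbouring carbonyl carbons. Every hydrogen of this reaction stays on its atom. The transition state of this reaction has a ring of four reacting atoms: C8, C2, C1 and N11.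

The second reaction also starts with an acetyl group on a nitrogen, and here the carbonyl carbon takes up a hydrogen. In labels, N12-C10 breaks, C10-H9 forms, C9-H9 breaks and N12-C9 rises to a double bond. C10 keeps its oxygen and its methyl group and swaps N12 for H9. What stands at the end is acetaldehyde, built around C10, and a cumulated chain in which the methylene end is doubly bonded to C9 and C9 is doubly bonded to N12, with the hydroxy group still on N12. The transition state here too has a ring of four reacting atoms: C10, H9, C9 and N12.

In outline the two drawings run alike. In each, an acetyl group sits on a nitrogen, that nitrogen ends doubly bonded to the carbon beside it, and the acetyl carbon ends bonded to something that started on that neighbouring carbon. They part in what travels: a whole amide group in the first reaction, a lone hydrogen in the second. They part in much else as well: the second reaction has an alkene and a hydroxy group in its reactant, and the first reaction has neither.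

With both drawings side by side, one or more of the bonds that form or break in the second reaction end at a hydrogen atom, in the first reaction none does; both start from one molecule and end as more than one; the two are paired because their electronic barriers lie within 5.0 kcal/mol, their heavy atoms within three, they share no molecule and are not of one class.

All barriers here stand at ωB97M-V/def2-TZVP on geometries from B3LYP-D3(BJ)/def2-SVP in the gas phase; each barrier is counted from the minimum at the reactant end of the path. A frequency calculation at B3LYP-D3(BJ)/def2-SVP gives the zero-point and thermal terms; the temperature is 298.15 K.

For the first reaction, in kcal/mol: 96.1 in electronic energy, 92.7 with zero-point energy, 92.8 as an enthalpy, 93.3 as a free energy (harmonic, 1 atm), 92.9 as a free energy (low modes after Grimme, 1 M).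

The second reaction's barrier in kcal/mol: electronic energy 96.7; with zero-point energy 91.8; enthalpy 91.8; free energy (harmonic, 1 atm) 91.9; free energy (low modes after Grimme, 1 M) 91.9.

Moving the standard state from 1 atm to 1 M leaves both free-energy barriers as they are: in each reaction one species goes in and one saddle point comes out. What is left of the last step once the standard state is set aside, -0.4 in the first reaction and 0.0 kcal/mol in the second, is the low modes' treatment after Grimme.

The two barriers lie within 1.0 kcal/mol of each other at both ends of the series, in electronic energy and in free energy (low modes after Grimme, 1 M). Step by step, the first reaction's barrier less the second's changes by +1.5 with zero-point energy, by +0.1 on the way to enthalpy, by +0.4 on the way to free energy and by -0.4 kcal/mol in the last step: together +1.6 kcal/mol, from -0.6 kcal/mol in electronic energy to +1.0 kcal/mol in free energy (low modes after Grimme, 1 M); a plus raises the first reaction's barrier against the second's. Of the four steps zero-point energy moves the gap most; that step leads in 81 of every 100 pairs of this kind (a hydrogen at the changing bonds in one reaction alone; both from one molecule to more than one) chosen as this one is, computed alike, in which one step leads at all. Adding zero-point energy moves the second reaction's barrier by -4.9 and the first reaction's by -3.4 kcal/mol: the second reaction's step is the lower.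

In the second reaction C9-H9 sits on the vinyl group, at the alkene carbon bonded to N12.

Before anything changes the first reaction has ten bonds to hydrogen as drawn, the second seven. Above 2,500 cm-1 the first reaction has ten modes in the reactant and ten at the saddle point, the second seven and six; in both the first count equals the number of bonds to hydrogen atoms; C9-H9, the one bond to hydrogen that breaks in the second reaction, stands beside one such mode that is missing at its saddle point; the first reaction has no bond to hydrogen that breaks and keeps every such mode. Of the two zero-point steps the modes above 2,500 cm-1 give -0.2 in the first reaction and -4.8 kcal/mol in the second, the lower in the second reaction; all other modes together give -3.2 in the first and -0.1 kcal/mol in the second. The zero-point step is the lower where a hydrogen is among the atoms whose bonds form or break, as in 82 of 100 pairs of this kind; here every pair of the kind is counted, whichever step leads, and only the two zero-point steps are compared. The modes above 2,500 cm-1 are the stretches of the bonds to hydrogen; in the second reaction the hydrogen whose bond breaks has no such stretch at the saddle point, and that stretch's zero-point energy comes off the barrier; all other modes together close again 3.1 kcal/mol of the gap of 4.6 kcal/mol that the modes above 2,500 cm-1 put between the two zero-point steps.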